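Notes to self on one change. Two ketenes, `CC(=O)OC[C:10](=[C:9]=[O:3])[C:6](C)=[O:2]` and `C[C:6](=[O:2])[C:10](=[C:9]=[O:3])c1cccnc1`, each meet the same alkyne, `[CH:5]#[C:7]OC`. In each ketene, C10 holds the ketene carbon C9, which carries O3, and the acetyl carbon C6, which carries O2 and a methyl group. The third group on C10 is what varies: acetoxymethyl in one member, 3-pyridyl in the other. In the alkyne, C7 bears the methoxy group and C5 bears a hydrogen. The new bonds are O2-C7 and C9-C5. The product of the acetoxymethyl member is `CO[c:7]1[cH:5][c:9](=[O:3])[c:10](COC(C)=O)[c:6](C)[o:2]1`, and that of the 3-pyridyl member is `CO[c:7]1[cH:5][c:9](=[O:3])[c:10](-c2cccnc2)[c:6](C)[o:2]1`; each has a six-membered ring. C10 gets no new bond of its own, and the varied group sits on it, one bond away from C9.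

The forecaster pictured C5 attacking C9 and negative charge flowing from the alkyne toward C10. It reasoned that the group on C10 would matter through how well it accommodates that charge. It argued that a 3-pyridyl ring conjugated with the ketene would delocalise the charge and make C9 more electrophilic. The forecaster thought the acetoxymethyl group would withdraw weakly by induction and would have no conjugation to offer. The forecaster expected the 3-pyridyl member to have the lower barrier, and it guessed the size of the gap too.

The level is ωB97M-V/def2-TZVP//B3LYP-D3(BJ)/def2-SVP in the gas phase and the energies are given in electronic energy, unless something else is named; a barrier is counted from the separated molecules. The blind forecast that the 3-pyridyl member would have the lower barrier holds: the barrier in electronic energy above the separated molecules at ωB97M-V/def2-TZVP//B3LYP-D3(BJ)/def2-SVP in the gas phase for the acetoxymethyl member, 12.2 kcal/mol, is higher than that for the 3-pyridyl member, 11.0 kcal/mol. In the calculation, the barrier in electronic energy above the separated molecules at ωB97M-V/def2-TZVP//B3LYP-D3(BJ)/def2-SVP in the gas phase of the acetoxymethyl member lies 1.2 kcal/mol above that of the 3-pyridyl member. For the size of that gap, the blind forecast of 2.0 kcal/mol for the gap by which the 3-pyridyl member would lie below the other, both barriers taken in electronic energy above the separated molecules at ωB97M-V/def2-TZVP//B3LYP-D3(BJ)/def2-SVP in the gas phase, came out 0.8 kcal/mol too large, which counts as a hit.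

Now the two transition states. Charges are IAO charges and bond orders are Wiberg bond orders in the IAO basis, at B3LYP-D3(BJ)/def2-SVP. The group stands on C10, next to C9. The bond to ask about next is C9-C5. The share of its change in bond order that C9-C5 has made at the transition state of the acetoxymethyl member, 33%, is larger than that at the transition state of the 3-pyridyl member, 26%. At the transition state of the acetoxymethyl member, C9-C5 is further along than O2-C7, and at the transition state of the 3-pyridyl member, C9-C5 is further along than O2-C7. For the other new bond, O2-C7, and for C7 itself, the two members are about the same in the share of its change in bond order that O2-C7 has made and the charge on C7, all at the transition state. O2 shows a charge of -0.51 e on O2 at the transition state of the acetoxymethyl member, beside a charge of -0.49 e on O2 at the transition state of the 3-pyridyl member. Over at C9, the charge on C9 at the transition state of the 3-pyridyl member, 0.43 e, is more negative than that at the transition state of the acetoxymethyl member, 0.46 e. At its partner C5, the charge on C5 at the transition state of the acetoxymethyl member, -0.30 e, is more positive than that at the transition state of the 3-pyridyl member, -0.33 e. Placing the saddle point on the path, the transition state is early in both members.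

At the far end of the step, the reaction energy in electronic energy between the separate, relaxed molecules of the two sides at ωB97M-V/def2-TZVP//B3LYP-D3(BJ)/def2-SVP in the gas phase for the 3-pyridyl member, -73.0 kcal/mol, is lower than that for the acetoxymethyl member, -69.5 kcal/mol. As a last look at the barrier gap, the barrier in electronic energy above the separated molecules at B3LYP-D3(BJ)/def2-SVP in the gas phase for the 3-pyridyl member, 5.6 kcal/mol, and that for the acetoxymethyl member, 5.3 kcal/mol, are about the same.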